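Begin at the reactant end of the path, before any bond has started to change. What lies in front of you? Two separate molecules, and the whole step reads `CC(C)O[C:5](=[O:7])[CH:3]=[C:10]=[O:8].C[C:9](C(F)F)=[O:4]>>CC(C)O[C:5]1=[CH:3][C:10](=[O:8])[O:4][C@@:9](C)(C(F)F)[O:7]1`. The step drawn here, read from left to right, is a [4+2] cycloaddition of an alpha-oxoketene with a carbonyl compound to a 1,3-dioxin-4-one.

Take the partners one at a time. What is the left-hand molecule, `CC(C)O[C:5](=[O:7])[CH:3]=[C:10]=[O:8]`? Its backbone is a chain of three carbons: C5, C3 and C10. C5 is the carbonyl carbon of an ester: it has a double bond to O7 and a single bond to the oxygen of an isopropoxy group. C3 carries one hydrogen and stands between C5 and C10, with a double bond to C10. C10 is the ketene carbon, and it bears nothing beyond C3 and its double bond to O8. Read along O7, C5, C3 and C10, and you have a chain of four atoms with an oxygen at one end and a carbon at the other.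

And the right-hand molecule, `C[C:9](=[O:4])C(F)F`? It is a ketone. Its carbonyl carbon C9 bears a methyl group and a difluoromethyl group, and has a double bond to O4.

Which bonds change? Two bonds form: O7-C9 and C10-O4. Each one joins an end of the four-atom chain to an end of the ketone's carbonyl group, oxygen to carbon at one side and carbon to oxygen at the other. No bond breaks outright. O7-C5 drops to a single bond, C3-C10 drops to a single bond, and C9-O4 drops to a single bond. C5-C3 rises to a double bond.

What do you have at the far end of the path? The product is `CC(C)O[C:5]1=[CH:3][C:10](=[O:8])[O:4][C@@:9](C)(C(F)F)[O:7]1`, and its ring has six members: C5, C3, C10, O4, C9 and O7, then back to C5. C5 still bears the isopropoxy group, and C3 still bears its hydrogen. C10 is now a carbonyl carbon, bearing O8 and joined to O4. C9 now has four different neighbours, namely the methyl group, the difluoromethyl group, O4 and O7, and it is drawn with one defined configuration.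

At B3LYP-D3(BJ)/def2-SVP in the gas phase: electronic energies, counted from the complex of the two partners; a bond's progress is the share made of its change in Wiberg bond order between the path's two ends. 7.4 kcal/mol up to the saddle point, -13.2 kcal/mol from end to end of the path. At the saddle point O7-C9 measures 2.06 Å (bond order 0.23) and C10-O4 measures 1.92 Å (bond order 0.32). At the saddle point the two forming bonds have come 29% of their way on the mean; its class, 91 steps computed alike, has a median of 24%, with eight of ten from 21% to 31%: this step lies inside that span. These steps split at their median reaction energy, -23.1 kcal/mol: the more downhill half has its saddle points at a median of 23%, the other half at 27%: in this class the bonds have come less far at the saddle points of the more downhill steps; this step is of the less downhill half. Its class beside two others computed alike, in the order of their median reaction energies; each gives that median and the median of how far the bonds have come at the saddle points: 333 steps of the kind an intramolecular Diels-Alder reaction: -36.3 kcal/mol, 35%; this step's own class, 91 steps: -23.1 kcal/mol, 24%; 528 steps of the kind a [1,5]-sigmatropic hydrogen shift: -3.2 kcal/mol, 49%. On a next step of this step's class allow for 7 points to either side of the class's median: eight of ten or more of its steps lie within that; less far the more downhill that next step is.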